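The forecaster could see the structures, the bonds that change, the level of theory and the medium, and it could see no number of the calculation. The reaction as drawn is `CC(=O)[CH2:4][NH:3][CH:9](C)[CH3:5]>>C/C([O-])=[CH:4]\[NH+:3]=[CH:9]/C.[CH4:5]`.

What do the drawings say? In the reactant, C4 is a methylene carbon between the carbonyl carbon and N3. N3 also carries C9, which bears two methyl groups, and C5 is the carbon of one of them. Across the step C4-H4 breaks, C9-C5 breaks and C5-H4 forms, so methane departs. C9-N3 rises to a double bond, as does the bond from C4 to the carbonyl carbon, while the carbonyl C=O drops to a single bond, and the remaining fragment is drawn with a positive charge on N3 and a negative charge on oxygen.

What should a reader of these structures alone conclude? The forecaster reasoned that H4 would have to travel along a bent path through the cycle of moving atoms, with poor orbital alignment at C5. C9-C5 was thought to be an unactivated single bond to a methyl group. The forecaster argued that the departing carbon could find stabilisation only in its new bond to H4. The forecaster assumed that delivery of hydrogen to a saturated carbon would remove the usual driving force of such a transfer. The forecaster expected charge separation in the product to be costly, so the step should be strongly endothermic. The transition state should then resemble the products and should be late, with the carbon-carbon bond largely broken and the new carbon-hydrogen bond substantially formed. The forecaster guessed a figure for the barrier on these lines. It expected C5-H4 to be close to a stretched bond, and it expected C9-C5 to be already elongated.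

How high is the climb? What follows is electronic energy at ωB97M-V/def2-TZVP on geometries from B3LYP-D3(BJ)/def2-SVP in the gas phase wherever nothing else is named, with each barrier counted from the minimum at the reactant end of the path. The step as a whole carries a reaction energy in electronic energy between the minima at the two ends of the path at ωB97M-V/def2-TZVP//B3LYP-D3(BJ)/def2-SVP in the gas phase that comes to 40.2 kcal/mol. For the saddle point the calculation gives an 83.5 kcal/mol barrier in electronic energy above the minimum at the reactant end of the path at ωB97M-V/def2-TZVP//B3LYP-D3(BJ)/def2-SVP in the gas phase. The blind forecast of 78.0 kcal/mol for the barrier in electronic energy above the minimum at the reactant end of the path at ωB97M-V/def2-TZVP//B3LYP-D3(BJ)/def2-SVP in the gas phase lies 5.5 kcal/mol under the calculated value.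

Where do the atoms stand at the top of that climb? The new bond to the methyl carbon ends up with a C5-H4 distance of 1.10 Å at the product end of the path, and the optimised saddle point has a C5-H4 distance of 1.44 Å at the transition state. The forecast of 1.40 Å for C5-H4 is 0.04 Å shorter than the calculated value and counts as a hit.

What of the bond that H4 leaves? The methylene carbon starts with a C4-H4 distance of 1.11 Å at the reactant end of the path, and the saddle point stretches this to a C4-H4 distance of 1.39 Å at the transition state.

The remaining distance belongs to the carbon-carbon bond. The reactant has a C9-C5 distance of 1.54 Å at the reactant end of the path, set against a C9-C5 distance of 2.40 Å at the transition state at the saddle point. The forecast of 2.15 Å for C9-C5 is 0.25 Å shorter than the calculated value.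

The next question concerns charge and bonding. Charges are IAO charges and bond orders are Wiberg bond orders in the IAO basis, at B3LYP-D3(BJ)/def2-SVP. For the methyl carbon, compare C5 with a charge of -0.40 e at the reactant end of the path with C5 with a charge of -0.58 e at the transition state. For the travelling hydrogen, compare H4 with a charge of 0.11 e at the reactant end of the path with H4 with a charge of 0.15 e at the transition state. The methylene carbon gives the third pair, C4 with a charge of -0.19 e at the reactant end of the path beside C4 with a charge of -0.23 e at the transition state.

What bonding holds the saddle point together? The three forming and breaking bonds appear there with a C5-H4 bond order of 0.46, a C9-C5 bond order of 0.36 and a C4-H4 bond order of 0.48. The link between nitrogen and C9 stands with a C9-N3 bond order of 1.35.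

The last question is the look of the transition state. The path has a single stage. Take the two bonds to the travelling hydrogen: C5-H4 stands at 47% of its change in bond order at the transition state, and C4-H4 stands at 49% of its change in bond order. C4-H4 and C5-H4 are about equally far along at the transition state. On the carbon-carbon side, C9-C5 stands at 65% of its change in bond order at the transition state. On average the three forming and breaking bonds stand at 54% of their change in bond order. The blind forecast that the transition state would be late does not hold: the saddle point is central.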